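`COC[C:8]#[N+:5][CH-:1]/[CH:6]=[CH:4]\[CH3:7]`

What exactly changes between the two sides of this step, atom by atom?

C8 carries a methoxymethyl group, and C7 is the carbon of a methyl group: `COC[C:8]#[N+:5][CH-:1]/[CH:6]=[CH:4]\[CH3:7]>>COC/[CH:8]=[N:5]/[CH:1]=[CH:6]\[CH:4]=[CH2:7]`.

The step drawn here, read from left to right, is a [1,6] shift of hydrogen from a methyl group, cis to the dipole on the far carbon of the vinyl group, to the nitrile carbon of a C-vinyl nitrile ylide, giving a 2-azatriene.

The molecule on the left is an open chain with two formal charges, a plus on N5 and a minus on C1. The molecule on the right is the azatriene, an open chain with no formal charges and three double bonds, one of them to nitrogen and two between carbons.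

One bond is new on the right: H7-C8 forms. One bond is gone: H7-C7 breaks. C8 bears no hydrogen on the left and bears the former H7 on the right, beside its methoxymethyl group, while C7 is a methylene end on the right.

Along the chain, C4-C7 rises to a double bond, C4-C6 drops to a single bond, and C1-C6 rises to a double bond. The carbon-nitrogen triple bond of the left side is drawn as a double bond on the right.

A reaction energy here is the product side's energy less the reactant side's, taken between the reactant and the product, each at its lowest located minimum; throughout this class one molecule becomes another; a single level serves throughout, B3LYP-D3(BJ)/def2-SVP in the gas phase, for geometries and harmonic frequencies too; 298.15 K, every species an ideal gas at 1 atm; the entropy term means minus the temperature times the entropy of the product side less that of the reactant side, so lost entropy shows as a plus.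

This step has an electronic reaction energy of -22.3 kcal/mol; in free energy it stands at -20.9 kcal/mol: a correction of +1.4 kcal/mol.

The number of molecules stays the same, so translation and nearly all rotation carry over: the entropy term alone comes to +0.8 kcal/mol; beside the entropy term stands +0.6 kcal/mol of zero-point energy and thermal enthalpy.

Across all classes, over 17,607 computed steps in which one molecule becomes another (none larger than 26 non-hydrogen atoms), +0.1 kcal/mol is the median correction, and from -1.6 kcal/mol to +3.1 kcal/mol lie four in five; for a step whose class is not counted, that gives the rule by the count of molecules: the electronic reaction energy as it stands, margin 3.0 kcal/mol.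

Among 166 counted steps of this class the median correction is +2.2 kcal/mol; +1.3 kcal/mol to +3.2 kcal/mol holds four in five; the step told here stands inside that range.

The class's own rule puts the reaction energy in free energy of a further step of the class at its electronic reaction energy plus 2.2 kcal/mol, margin 1.0 kcal/mol (how far that range reaches from its median: at least four in five of the counted steps stay within that margin); a margin here is on the correction alone, not on the reaction energy's own accuracy.

On this step the rule by the count of molecules adds nothing: -22.3 kcal/mol against -20.9 kcal/mol computed, 1.4 kcal/mol apart, inside the count's margin of 3.0 kcal/mol.

Worked with the class's median, -22.3 kcal/mol plus 2.2 kcal/mol comes to -20.1 kcal/mol, which lies 0.8 kcal/mol from the computed -20.9 kcal/mol, inside the class's margin of 1.0 kcal/mol; on this step the class's rule is the closer of the two.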